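Start with the bonds to make and break, by atom label, in this drawing: `Fc1ccc([C:7]#[N+:4][CH2-:1])cc1.C[C@@H](Cl)[CH:6]=[O:9]>>C[C@@H](Cl)[C@@H:6]1[C:7](c2ccc(F)cc2)=[N:4][CH2:1][O:9]1`. As drawn, from left to right, this step is a 1,3-dipolar cycloaddition of a nitrile ylide to a carbonyl group.

Two bonds form: C7-C6 and C1-O9. C7-C6 ties the ylide carbon that carries the aryl group to the carbonyl carbon of the aldehyde. C1-O9 ties the methylene end of the ylide to the carbonyl oxygen. No atom leaves either molecule, and C6-O9 drops to a single bond.

On the left stand two molecules. The first is the nitrile ylide, a chain of three heavy atoms, C7, N4 and C1. C7 is triply bonded to N4 and carries a phenyl ring with fluorine para to the point of attachment. N4 bears a formal positive charge, and C1 bears a formal negative charge and two hydrogens. The second is a small aldehyde. Its carbonyl carbon C6 carries one hydrogen and a carbon that bears chlorine, methyl and hydrogen, with its configuration drawn.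

On the right stands one molecule with no formal charges. It contains a new five-membered ring holding one oxygen and one nitrogen. Going round that ring, O9 is bonded to C1, C1 to N4, N4 to C7, C7 to C6, and C6 back to O9. Between C7 and N4 there is now a double bond, and the aryl group is still on C7. C6 is a drawn stereocentre, with hydrogen, O9, C7 and the chlorine-bearing carbon as its four neighbours.

By reaction energy is meant the difference between the separate, relaxed molecules of the two sides; both levels are run on one set of geometries, from B3LYP-D3(BJ)/def2-SVP; electronic energies in the gas phase are used throughout. For this step the calculation gives a reaction energy of -61.7 kcal/mol at M06-2X/def2-TZVP and of -63.4 kcal/mol at ωB97M-V/def2-TZVP; that is a shift of -1.7 kcal/mol. Over 51 counted steps of this class, the same change of level shifts the reaction energy by -1.4 kcal/mol in the median, by -1.8 kcal/mol to -1.0 kcal/mol in eight of ten; among those counted, this step lies inside that span. As to a further step of the class, take 1.4 kcal/mol off its reaction energy at M06-2X/def2-TZVP to estimate the one at ωB97M-V/def2-TZVP, usually to within 0.4 kcal/mol, that span's farthest reach from its median; what the margin covers is the shift's spread among the counted steps, not the error of either level. On this step: -61.7 kcal/mol less 1.4 kcal/mol gives -63.1 kcal/mol; the calculation at ωB97M-V/def2-TZVP has -63.4 kcal/mol, a gap of 0.3 kcal/mol, inside the margin.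

How often such an estimate holds was counted on some computed cases of the class; for further cases it may hold less often.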